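Student: How high is the barrier when `[H]/N=C/OC(=C)C(=C)C` splits into `C=C1CC1C` and `N=C=O`, and what does the transition state look like?

Tutor: Let me begin with what somebody said who saw only the drawn structures. The forecaster pictured a fragmentation joined to the closing of a small ring. For orientation, here is the labelled reaction: `[H]/N=[CH:6]/[O:3][C:1](=C)[C:4](C)=[CH2:8]>>C=[C:1]1[CH2:8][CH:4]1C.N=[C:6]=[O:3]`. As drawn, C4-H6 forms and C1-C8 forms, while C6-H6 breaks and C1-O3 breaks.

The forecaster reasoned that a vinylic carbon-oxygen bond, which it thought strong, would have to be given up. It thought that the geometry for handing over the hydrogen would be cramped. It also argued that C8 would have to turn out of conjugation to reach C1. From these three reasons the forecaster expected a high barrier. On the ring closure, the forecaster reasoned that C1 and C8 stand in a one-three relationship in the reactant and are ring neighbours in the product. It expected the closure to be somewhat less advanced than the hydrogen transfer and the carbon-oxygen cleavage, but it thought that the angle at C4 should be pinching in. The guessed C1-C8 distance would therefore lie between the two limits. The hydrogen was expected to be in flight and somewhat closer to its acceptor C4. The forecaster argued that the step would cost energy, that the product ring would be unfavourable and that the hydrogen transfer would be advanced, so it expected a late transition state.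

The energies are electronic energies at B3LYP-D3/TZVP in the gas phase, each side as the set optimised it, each molecule on its own: the energies and the saddle point come from the RGD1 data set, which assigned the saddle point to this reaction with a trained classifier and reports no path followed from it at a DFT level. Ours are the bond orders (Wiberg, IAO basis) and the IAO charges, at B3LYP-D3(BJ)/def2-SVP on the set's geometries.

Now to the saddle point, where the reacting atoms form a ring of six atoms. For the hydrogen and its acceptor, the optimised structure has a C4-H6 distance of 1.33 Å at the transition state; the forecast of 1.35 Å for C4-H6 is 0.02 Å longer than the calculated value and counts as a hit. The bond that H6 gives up shows a C6-H6 distance of 1.43 Å. Between the two carbons that close the small ring, the calculation finds a C1-C8 distance of 2.16 Å. The forecast of 2.00 Å for C1-C8 is 0.16 Å shorter than the calculated value. The breaking bond to oxygen shows a C1-O3 distance of 2.10 Å.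

How far has each bond come? For the two forming bonds: C4-H6 has made 53% of its change in bond order, and C1-C8 has made 40% of its change in bond order. For the two breaking bonds: C6-H6 has made 58% of its change in bond order, and C1-O3 has made 72% of its change in bond order. On average the four forming and breaking bonds stand at 56% of their change in bond order. As for the look of the transition state, the blind forecast that the transition state would be late does not hold: the saddle point is central.

Then the energies. Between the two sides stands a reaction energy of 8.7 kcal/mol. For the way back there is a 78.7 kcal/mol reverse barrier above the separate products. Your question about the height is answered by a barrier of 87.3 kcal/mol above the reactant. The blind forecast of 85.0 kcal/mol for the barrier lies 2.3 kcal/mol under the calculated value.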